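`CC[C:7](/[CH:9]=[N:4]/c1cccc(Cl)c1)=[N+:6]=[N-:2]`

An ethyl group sits on C7, a hydrogen on C9 and a chlorophenyl ring on N4, with the chlorine meta to the point of attachment; N6 and N2 carry no substituent. The step as drawn is `CC[C:7](/[CH:9]=[N:4]/c1cccc(Cl)c1)=[N+:6]=[N-:2]>>CC[c:7]1[cH:9][n:4](-c2cccc(Cl)c2)[n:2][n:6]1`

Which atoms are linked, and what has to happen between them? The reactant is an open chain that runs from N2 through N6 and C7 to C9 and N4. N6 bears a formal positive charge and N2 a formal negative one, while the product as drawn bears no formal charges. The new bond is N4-N2, and it closes the ring. The triazole in the product has five ring atoms, three of them nitrogen and two of them carbon. The ethyl group stays on its carbon, and the chlorophenyl ring stays on its nitrogen.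

The step drawn here, read from left to right, is a ring closure of an alpha-diazoimine to a 1,2,3-triazole.

Where does the energy of this step come from, then? The saddle point and the minima on both sides were optimised at B3LYP-D3(BJ)/def2-SVP in the gas phase, and every other level here is a single point on those geometries. Energies are given in electronic energy at B3LYP-D3(BJ)/def2-SVP in the gas phase and a barrier is counted from the minimum at the reactant end of the path, unless something else is named.

What does each single point do to the barrier, and in which direction? With B3LYP-D3(BJ)/def2-SVP as the reference, B3LYP/6-31G(d)//B3LYP-D3(BJ)/def2-SVP moves the barrier, counted from the minimum at the reactant end of the path, by no more than 0.3 kcal/mol, in electronic energy in the gas phase: the two values count as about the same.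

And with the basis set of the geometry's own level kept? With B3LYP-D3(BJ)/def2-SVP as the reference, PBE0-D3(BJ)/def2-SVP//B3LYP-D3(BJ)/def2-SVP moves the barrier, counted from the minimum at the reactant end of the path, by no more than 0.2 kcal/mol, in electronic energy in the gas phase: the two values count as about the same.

Two levels remain, and they share one basis set. What does each of them do? With B3LYP-D3(BJ)/def2-SVP as the reference, M06-2X/6-311+G(d,p)//B3LYP-D3(BJ)/def2-SVP gives a barrier, counted from the minimum at the reactant end of the path, that is 3.9 kcal/mol higher, in electronic energy in the gas phase. With B3LYP-D3(BJ)/def2-SVP as the reference, ωB97X-D/6-311+G(d,p)//B3LYP-D3(BJ)/def2-SVP gives a barrier, counted from the minimum at the reactant end of the path, that is 2.3 kcal/mol higher, in electronic energy in the gas phase.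

How high, then, is the barrier itself at each level? The reference is a 7.1 kcal/mol barrier at B3LYP-D3(BJ)/def2-SVP in the gas phase, in electronic energy, above the minimum at the reactant end of the path. The first single point gives a 7.4 kcal/mol barrier at B3LYP/6-31G(d)//B3LYP-D3(BJ)/def2-SVP in the gas phase, in electronic energy, above the minimum at the reactant end of the path. Next stands a 7.3 kcal/mol barrier at PBE0-D3(BJ)/def2-SVP//B3LYP-D3(BJ)/def2-SVP in the gas phase, in electronic energy, above the minimum at the reactant end of the path. Then comes an 11.0 kcal/mol barrier at M06-2X/6-311+G(d,p)//B3LYP-D3(BJ)/def2-SVP in the gas phase, in electronic energy, above the minimum at the reactant end of the path. The series closes with a 9.4 kcal/mol barrier at ωB97X-D/6-311+G(d,p)//B3LYP-D3(BJ)/def2-SVP in the gas phase, in electronic energy, above the minimum at the reactant end of the path.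

One question is left: what energy separates the open chain from the closed ring at these same levels? The reference here is a -19.8 kcal/mol reaction energy at B3LYP-D3(BJ)/def2-SVP in the gas phase, in electronic energy, between the minima at the two ends of the path. The first single point gives a -19.3 kcal/mol reaction energy at B3LYP/6-31G(d)//B3LYP-D3(BJ)/def2-SVP in the gas phase, in electronic energy, between the minima at the two ends of the path. Next stands a -25.5 kcal/mol reaction energy at PBE0-D3(BJ)/def2-SVP//B3LYP-D3(BJ)/def2-SVP in the gas phase, in electronic energy, between the minima at the two ends of the path. Then comes a -22.3 kcal/mol reaction energy at M06-2X/6-311+G(d,p)//B3LYP-D3(BJ)/def2-SVP in the gas phase, in electronic energy, between the minima at the two ends of the path. The series closes with a -23.5 kcal/mol reaction energy at ωB97X-D/6-311+G(d,p)//B3LYP-D3(BJ)/def2-SVP in the gas phase, in electronic energy, between the minima at the two ends of the path.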